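Which groups sit on or next to the reacting atoms in `CC(=O)[C:3]#[N+:1][O-:6].CO[CH:7]=[CH2:4]>>CO[C@@H:7]1[C:3](C(C)=O)=[N:1][O:6][CH2:4]1`? C3 bears an acetyl group, bonded through its carbonyl carbon, and C7 bears a methoxy group, bonded through its oxygen. C4 is a methylene end with no substituent.

As drawn, from left to right, this step is a 1,3-dipolar cycloaddition of a nitrile oxide to an alkene.

What is each molecule? The nitrile oxide `CC(=O)[C:3]#[N+:1][O-:6]` has C3 triple-bonded to N1; N1 carries the formal positive charge and is bonded to O6, which carries the formal negative charge. The alkene `[CH2:4]=[CH:7]OC` has a double bond between C7 and C4.

Which bonds change? C3-C7 forms and O6-C4 forms, joining the chain C3, N1, O6 to the two alkene carbons. C3-N1 drops to a double bond, and C7-C4 drops to a single bond. The formal charges on N1 and O6 are gone in the product, where C7 is drawn as a stereocentre of one configuration, bearing the methoxy group and a hydrogen.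

What shape do the reacting atoms take? At the saddle point they form a ring of five atoms.

Every structure stays as optimised in the gas phase; a solvent model changes the energy alone; the level is B3LYP-D3(BJ)/def2-SVP throughout, and the kind of energy is electronic; each barrier stands above the separated molecules.

This step has a barrier of 11.5 kcal/mol in the gas phase and one of 12.2 kcal/mol in a conductor-like polarizable continuum model of acetonitrile: a change of +0.7 kcal/mol.

Taking the 1,540 counted steps of the class together, the shift of the barrier has +1.6 kcal/mol as its median and +0.8 kcal/mol to +3.0 kcal/mol as the span of eight in ten; this step, itself counted, lies below that span.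

When a further step of the class is taken up, the estimate of the barrier in the conductor-like model of acetonitrile is the value in the gas phase plus 1.6 kcal/mol, the margin being 1.4 kcal/mol (so far does the span reach from its median); the margin is on the shift alone, not on how true the continuum model is; more than half of the median shift is margin here (1.4 kcal/mol of 1.6 kcal/mol): the direction carries to a further step, the size much less so.

This step's barrier by the rule is 11.5 kcal/mol plus 1.6 kcal/mol, which is 13.1 kcal/mol, beside 12.2 kcal/mol computed in the conductor-like model of acetonitrile, a distance of 0.9 kcal/mol, inside the margin; with nothing added the gap would be 0.7 kcal/mol: on this step the rule does worse than leaving the barrier as it is; a step past the span's end nearer the median may still be inside the margin, which goes by the longer side.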